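Which bonds are made and broken in `CC[S:9]([CH2:8][CH3:7])=[N:5]S(=O)(=O)c1cccnc1>>[CH2:7]=[CH2:8].CC[S:9][NH:5]S(=O)(=O)c1cccnc1`, and how far apart do its two sides lie?

H7-N5 has to be made, and H7-C7 and C8-S9 have to be broken. As drawn, from left to right, this step is a syn elimination of a sulfilimine over five centres, the nitrogen taking the beta hydrogen, giving an alkene and a sulfenamide.

Start on the left, with the single molecule `CC[S:9]([CH2:8][CH3:7])=[N:5]S(=O)(=O)c1cccnc1`. Its reacting ethyl group is bound to S9 through C8, a methylene carbon, and ends in C7, a methyl carbon that holds H7 among its three hydrogens. A second ethyl group sits on S9 as well. S9 is joined to N5 by a bond drawn double, and N5 carries a sulfonyl group, whose own sulfur is bonded to a pyridine ring. N5 has no hydrogen on this side. No atom in either drawing bears a formal charge.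

Now the right, where two molecules stand. One is `[CH2:7]=[CH2:8]`, ethene, made of C7 and C8 with their hydrogens. C7-C8 rises to a double bond, and C7 and C8 each hold two hydrogens. The other is the sulfenamide `CC[S:9][NH:5]S(=O)(=O)c1cccnc1`, which contains S9 and N5, and the sulfur-nitrogen bond between them is drawn single here. The former H7 now stands on N5, which also holds the sulfonyl group.

Each reaction energy is the difference between the separate, relaxed molecules of the two sides: what the product side has, less what the reactant side has; the class is one in which one molecule becomes two; the level is B3LYP-D3(BJ)/def2-SVP in the gas phase, for geometries and harmonic frequencies too. In electronic energy the reaction energy is 2.2 kcal/mol, with zero-point energy -0.6 kcal/mol: this step's correction comes to -2.8 kcal/mol. Splitting one molecule into two turns some vibrations into free motion; each vibration holds zero-point energy even at absolute zero, and the product side carries less of that energy: the shortfall is the correction. Class aside, over 8,900 computed steps in which one molecule becomes two, none larger than 27 non-hydrogen atoms, -3.7 kcal/mol is the median correction, and from -5.0 kcal/mol to -2.4 kcal/mol lie four in five; so the rule by the count of molecules reads, for a step of no known class: its electronic reaction energy less 3.7 kcal/mol, with 1.3 kcal/mol as the margin. For the 95 steps counted in this class alone the correction has a median of -2.6 kcal/mol and spans -3.0 kcal/mol to -2.3 kcal/mol in four cases of five; this step lies inside that range. For a further step of the class: take 2.6 kcal/mol off its electronic reaction energy to obtain the one with zero-point energy; margin 0.4 kcal/mol (how far that range reaches from its median: at least four in five of the counted steps stay within that margin); what the margin covers is the correction's spread, not the error of a reaction energy. On this step the rule by the count of molecules gives -1.5 kcal/mol against -0.6 kcal/mol computed: 0.9 kcal/mol apart, inside the count's margin of 1.3 kcal/mol. The class's rule yields 2.2 kcal/mol less 2.6 kcal/mol, that is -0.4 kcal/mol, and leaves 0.2 kcal/mol to the computed -0.6 kcal/mol: inside the class's margin of 0.4 kcal/mol; here the class's rule comes nearer. On the same geometries the more reliable ωB97M-V/def2-TZVP gives this step an electronic reaction energy of +8.0 kcal/mol. With zero-point energy that makes +5.2 kcal/mol, which is uphill, not downhill.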